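What sits on the reacting atoms? In the diene `[CH2:2]=[CH:1][C:6](=[CH2:5])OC` a methoxy group stands on C6, and C6 carries both the methylene end C5 and C1, whose double bond runs to the other end, C2. In `[O:9]=[CH:8]CF` a fluoromethyl group stands on the carbonyl carbon C8, which is double-bonded to O9. The step as drawn is `CO[C:6]([CH:1]=[CH2:2])=[CH2:5].FC[CH:8]=[O:9]>>CO[C:6]1=[CH:1][CH2:2][O:9][C@H:8](CF)[CH2:5]1`. C5-C8 and C2-O9 are the new bonds, and a six-membered ring closes. C6-C1 rises to a double bond, while C1-C2, C5-C6 and C8-O9 drop to single bonds.

The step drawn here, read from left to right, is a hetero-Diels-Alder reaction of a diene with a heterodienophile.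

What could be said from the drawing alone? The forecaster reasoned that the fluorine should lower the frontier orbital of the carbonyl and that the methoxy group should raise that of the diene. It concluded that the barrier should come out below that of butadiene with ethylene. The forecaster also reasoned that two pi bonds would give way to two sigma bonds, one of them a strong carbon-oxygen single bond. It expected the strong carbonyl pi bond to make the reaction less downhill than an all-carbon addition.

Which saddle point is in question? It is the endo one, with the reacting atoms in a ring of six atoms. And what does a barrier mean here? Unless the sentence names something else, read every energy as electronic energy at ωB97M-V/def2-TZVP on geometries from B3LYP-D3(BJ)/def2-SVP in the gas phase and every barrier as measured from the separated molecules.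

How high, then, is the climb? The calculation arrives at a barrier of 18.2 kcal/mol in electronic energy above the separated molecules at ωB97M-V/def2-TZVP//B3LYP-D3(BJ)/def2-SVP in the gas phase. The blind forecast of 18.0 kcal/mol for the barrier in electronic energy above the separated molecules at ωB97M-V/def2-TZVP//B3LYP-D3(BJ)/def2-SVP in the gas phase proved 0.2 kcal/mol too low, which counts as a hit.

Does that number depend on the zero? The two partners can also meet in a complex, and counted from there the climb comes out as a barrier of 22.1 kcal/mol in electronic energy above the complex of the two partners at ωB97M-V/def2-TZVP//B3LYP-D3(BJ)/def2-SVP in the gas phase. At the geometry's own level, counted from the complex of the two partners the barrier in electronic energy at B3LYP-D3(BJ)/def2-SVP in the gas phase is 6.4 kcal/mol higher than counted from the separated molecules. One caution: in a basis of this size each partner borrows the other's basis functions once the two are close, which lowers the complex and the transition state by a few kcal/mol against the separated molecules (basis-set superposition).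

What happens when the geometries stay and the level changes? On the geometries optimised at B3LYP-D3(BJ)/def2-SVP, the saddle point's and those of the minima on both sides, the barrier in electronic energy above the separated molecules in the gas phase comes to 11.3 kcal/mol at B3LYP-D3(BJ)/def2-SVP, 17.0 kcal/mol at M06-2X/6-311+G(d,p), 9.4 kcal/mol at PBE0-D3(BJ)/def2-SVP, 14.5 kcal/mol at ωB97X-D/def2-SVP and 18.2 kcal/mol at ωB97M-V/def2-TZVP. Going from B3LYP-D3(BJ)/def2-SVP to M06-2X/6-311+G(d,p)//B3LYP-D3(BJ)/def2-SVP, in electronic energy in the gas phase, raises the barrier, counted from the separated molecules, by 5.7 kcal/mol. Going from B3LYP-D3(BJ)/def2-SVP to PBE0-D3(BJ)/def2-SVP//B3LYP-D3(BJ)/def2-SVP, in electronic energy in the gas phase, lowers the barrier, counted from the separated molecules, by 1.9 kcal/mol. Going from B3LYP-D3(BJ)/def2-SVP to ωB97X-D/def2-SVP//B3LYP-D3(BJ)/def2-SVP, in electronic energy in the gas phase, raises the barrier, counted from the separated molecules, by 3.2 kcal/mol.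

And the medium? At B3LYP-D3(BJ)/def2-SVP, in electronic energy, a conductor-like polarizable continuum model of toluene in place of the gas phase moves the barrier, counted from the separated molecules, by 0.4 kcal/mol: the two values count as about the same. At B3LYP-D3(BJ)/def2-SVP, in electronic energy, the SMD (solvation model based on density) continuum model of toluene in place of the gas phase moves the barrier, counted from the separated molecules, by 0.2 kcal/mol: the two values count as about the same. At B3LYP-D3(BJ)/def2-SVP, in electronic energy, a conductor-like polarizable continuum model of acetonitrile in place of the gas phase moves the barrier, counted from the separated molecules, by 0.6 kcal/mol: the two values count as about the same. At B3LYP-D3(BJ)/def2-SVP, in electronic energy, the SMD (solvation model based on density) continuum model of acetonitrile in place of the gas phase moves the barrier, counted from the separated molecules, by 0.5 kcal/mol: the two values count as about the same.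

Where does the step lead? The path ends with a reaction energy of -18.1 kcal/mol in electronic energy between the minima at the two ends of the path at ωB97M-V/def2-TZVP//B3LYP-D3(BJ)/def2-SVP in the gas phase. The geometry's own level gives a reaction energy of -17.2 kcal/mol in electronic energy between the minima at the two ends of the path at B3LYP-D3(BJ)/def2-SVP in the gas phase. The two sides show a reaction energy of -30.4 kcal/mol in electronic energy between the separate, relaxed molecules of the two sides at ωB97M-V/def2-TZVP//B3LYP-D3(BJ)/def2-SVP in the gas phase. The blind forecast of -27.0 kcal/mol for the reaction energy in electronic energy between the separate, relaxed molecules of the two sides at ωB97M-V/def2-TZVP//B3LYP-D3(BJ)/def2-SVP in the gas phase proved 3.4 kcal/mol too high.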